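`C[CH:5]=[N+:1]=[N-:3].CSC1=CC(=O)[CH:2]=[CH:6]C1=O`

Five atoms, C5, N1, N3, C6 and C2, form the ring in which the bonds change at the saddle point of this step: `C[CH:5]=[N+:1]=[N-:3].CSC1=CC(=O)[CH:2]=[CH:6]C1=O>>CSC1=CC(=O)[C@@H:2]2[C@@H:5](C)[N:1]=[N:3][C@@H:6]2C1=O`. Two molecules stand on the left. In the diazo compound, C5 carries a methyl group and a hydrogen and is double-bonded to N1, the central nitrogen, while N3 is the terminal nitrogen. In the other molecule, a six-membered ring holds two carbonyl groups and a methylthio group, and the double bond C2-C6 lies between the two carbonyl carbons. Two bonds form, C5-C2 and N3-C6. C5-N1 drops to a single bond, and C2-C6 drops to a single bond. The product carries a new five-membered ring, made up of C2, C5, N1, N3 and C6 and fused to the six-membered ring. As drawn, from left to right, this step is a 1,3-dipolar cycloaddition of a diazo compound to an alkene.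

The saddle point and the minima on both sides were optimised at B3LYP-D3(BJ)/def2-SVP, and every other level named below is a single point on those structures. How high does the saddle point stand above the separated molecules, and what is the energy of the reaction as a whole? How far do these numbers differ from level to level? Energies are given in electronic energy at B3LYP-D3(BJ)/def2-SVP in the gas phase and a barrier is counted from the separated molecules, unless something else is named. For the closing of the ring the calculation finds a barrier that comes to 1.1 kcal/mol in electronic energy above the separated molecules at B3LYP-D3(BJ)/def2-SVP in the gas phase. The reaction as a whole has a reaction energy of -28.4 kcal/mol in electronic energy between the separate, relaxed molecules of the two sides at B3LYP-D3(BJ)/def2-SVP in the gas phase. The same step also has a barrier that comes to 10.5 kcal/mol in electronic energy above the complex of the two partners at B3LYP-D3(BJ)/def2-SVP in the gas phase. Counted from the complex of the two partners the barrier in electronic energy at B3LYP-D3(BJ)/def2-SVP in the gas phase is 9.4 kcal/mol higher than counted from the separated molecules. Keep basis-set superposition in mind: with a double-zeta basis, partners that sit close use each other's basis functions, so the complex and the saddle point both come out a few kcal/mol too low relative to the separated molecules.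

Next come the other levels. The first single point keeps the basis set of the optimisation and leaves out the dispersion term. It gives the step a barrier that comes to 9.7 kcal/mol in electronic energy above the separated molecules at B3LYP/def2-SVP//B3LYP-D3(BJ)/def2-SVP in the gas phase. Beside this stands a reaction energy of -21.0 kcal/mol in electronic energy between the separate, relaxed molecules of the two sides at B3LYP/def2-SVP//B3LYP-D3(BJ)/def2-SVP in the gas phase. At B3LYP-D3(BJ)/def2-SVP, in electronic energy, the D3(BJ) dispersion term lowers the barrier, counted from the separated molecules, by 8.6 kcal/mol. The second single point also leaves out the dispersion term and changes the basis set. The step here has a barrier that comes to 8.5 kcal/mol in electronic energy above the separated molecules at B3LYP/6-31G(d)//B3LYP-D3(BJ)/def2-SVP in the gas phase. Beside it stands a reaction energy of -24.1 kcal/mol in electronic energy between the separate, relaxed molecules of the two sides at B3LYP/6-31G(d)//B3LYP-D3(BJ)/def2-SVP in the gas phase. In electronic energy in the gas phase, the change from B3LYP-D3(BJ)/def2-SVP to B3LYP/6-31G(d)//B3LYP-D3(BJ)/def2-SVP raises the barrier, counted from the separated molecules, by 7.4 kcal/mol.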